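Start with the groups on the reacting atoms, as drawn in `C/[N:2]=[N+:1](\C)[N-:6]C(=O)C(F)(F)F.CCOC(=O)[C:5]#[CH:9]>>CCOC(=O)[C:5]1=[CH:9][N:2](C)[N:1](C)[N:6]1C(=O)C(F)(F)F`. As drawn, from left to right, this step is a 1,3-dipolar cycloaddition of an azimine to an alkyne. The azimine is a chain of three nitrogens, N2, N1 and N6. N2 carries a methyl group and is double-bonded to N1. N1, the middle atom, carries the second methyl group and the formal plus charge. N6 carries the formal minus charge and a trifluoroacetyl group: the carbonyl carbon is attached straight to N6, and the trifluoromethyl group sits on that carbonyl carbon. So one end of the chain bears a methyl and the other an acyl group. The alkyne is joined by its triple bond between C5 and C9. C5 carries the ethyl ester group through the ester's carbonyl carbon; C9 carries a hydrogen, so this is a terminal alkyne. Now the pairing of the atoms. N2-C9 forms and N6-C5 forms, which makes two new bonds, one at each end of the nitrogen chain. N1 takes on no new partner and stays between N2 and N6. N2-N1 drops to a single bond, and C9-C5 drops to a double bond. The methyl-bearing end of the chain goes to the hydrogen-bearing alkyne carbon, and the acyl-bearing end goes to the ester-bearing one. What is new in the product is a ring of five atoms holding all three nitrogens and the two alkyne carbons, with N1 and N6 now neutral as drawn: C5 bears N6 beside its ester, and C9 bears N2 beside its hydrogen. Geometries from B3LYP-D3(BJ)/def2-SVP; on them electronic energies in the gas phase, barriers from the separated molecules. Between B3LYP/def2-SVP and B3LYP-D3(BJ)/def2-SVP this step's barrier moves by -9.6 kcal/mol: from 12.4 kcal/mol to 2.8 kcal/mol. The class's own record, 255 steps computed alike: a median move of -8.8 kcal/mol, eight of ten from -10.2 kcal/mol to -7.4 kcal/mol: this step lies inside that span. Add the class's median to a barrier at B3LYP/def2-SVP: in eight of ten or more of these steps the sum lay within 1.4 kcal/mol of the barrier at B3LYP-D3(BJ)/def2-SVP; on a next step of the class allow for as much. For this step too the sum came within the allowance: 3.6 kcal/mol, 0.8 kcal/mol from its barrier at B3LYP-D3(BJ)/def2-SVP.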